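`[CH:1]#[N+:2][O-:4].C[C:6](C)=[CH2:8]`

What happens to the barrier of the ring closure with `[CH2:8]=[C:6](C)C` if the hydrogen on C1 of `[CH:1]#[N+:2][O-:4]` is replaced by an isopropyl group, as in `CC(C)C#[N+][O-]`?

Start with what the drawings show. The group that varies stands on C1, and C1 is itself a reacting atom: it gains a bond to C8. In the alkene partner, C8 is a bare methylene end and C6 bears two methyl groups. Two bonds form, C1-C8 and O4-C6, and in the same step the C8-C6 double bond drops to a single bond and the C1-N2 triple bond drops to a double bond. The reacting atoms C1, N2, O4, C6 and C8 make a ring of five atoms at the transition state.

The forecaster reasoned that an alkyl group on C1 would donate weakly into the dipole and make it less electrophilic. It argued that the reaction would be governed mainly by the alkene donating into the empty orbital of the dipole. It expected the isopropyl group to weaken that interaction and push the barrier up. The forecaster thought that the isopropyl group should also feel the methyl groups on C6 to some degree, mistakenly taking them to be nearby when they lie across the forming ring, at the O4 end. It concluded that both effects would point the same way. It expected the hydrogen member to have the lower barrier and it guessed a figure for the gap.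

What follows is electronic energy at ωB97M-V/def2-TZVP on geometries from B3LYP-D3(BJ)/def2-SVP in the gas phase wherever nothing else is named, with each barrier counted from the separated molecules. On the direction of the effect, the blind forecast that the hydrogen member would have the lower barrier does not hold: the barrier in electronic energy above the separated molecules at ωB97M-V/def2-TZVP//B3LYP-D3(BJ)/def2-SVP in the gas phase for the isopropyl member, 13.2 kcal/mol, is lower than that for the hydrogen member, 14.3 kcal/mol. The blind forecast of 2.0 kcal/mol for the gap by which the hydrogen member would lie below the other, both barriers taken in electronic energy above the separated molecules at ωB97M-V/def2-TZVP//B3LYP-D3(BJ)/def2-SVP in the gas phase, came out 3.1 kcal/mol too large. Read from the hydrogen member to the isopropyl member, the barrier in electronic energy above the separated molecules at ωB97M-V/def2-TZVP//B3LYP-D3(BJ)/def2-SVP in the gas phase of the isopropyl member lies 1.1 kcal/mol below that of the hydrogen member.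

Now let us open up each transition state. To speak of bonds and charges there, we need a convention: bond orders are Wiberg bond orders in the IAO basis and charges are IAO charges, at B3LYP-D3(BJ)/def2-SVP. The transition state is early in both members.

The natural bond to ask about is the one formed at the carbon that carries the group, C1-C8. The two members are about the same in the C1-C8 distance, the charge on C8 and the charge on C6, all at the transition state. O4-C6 is the other new bond, and it closes at the carbon with the two methyl groups. O4-C6 at the transition state of the hydrogen member, 2.48 Å, is longer than that bond at the transition state of the isopropyl member, 2.42 Å.

Then the changed carbon itself: what charge does C1 carry in each member? The charge on C1 at the transition state of the hydrogen member, -0.14 e, is more negative than that at the transition state of the isopropyl member, 0.03 e. O4 is the other end of the three-atom unit C1, N2, O4. The hydrogen member has -0.34 e on O4 at the transition state of the hydrogen member, and the isopropyl member has -0.36 e on O4 at the transition state of the isopropyl member.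

What remains is where the step ends, at `C[C:6]1(C)[CH2:8][CH:1]=[N:2][O:4]1` and `CC(C)[C:1]1=[N:2][O:4][C:6](C)(C)[CH2:8]1`, each with a five-membered ring holding C1, N2, O4, C6 and C8. The reaction energy in electronic energy between the separate, relaxed molecules of the two sides at ωB97M-V/def2-TZVP//B3LYP-D3(BJ)/def2-SVP in the gas phase for the hydrogen member, -51.3 kcal/mol, and that for the isopropyl member, -51.1 kcal/mol, are about the same.

One comparison remains for the barriers themselves. The barrier in electronic energy above the separated molecules at B3LYP-D3(BJ)/def2-SVP in the gas phase for the isopropyl member, 8.4 kcal/mol, is lower than that for the hydrogen member, 9.6 kcal/mol.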